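Two bonds have to break in `C[C@H:5]1[CH:4]=[C:2](F)[CH2:8][O:9][C:1]1=O>>C/[CH:5]=[CH:4]\[C:2](F)=[CH2:8].O=[C:1]=[O:9]`: C5-C1 and C8-O9. No new bond forms between atoms that start out unbonded, and everything else is a change of bond order between atoms that stay joined.

Start with the reactant, `C[C@H:5]1[CH:4]=[C:2](F)[CH2:8][O:9][C:1]1=O`. It is a six-membered lactone, and going round the ring the atoms run C1, C5, C4, C2, C8, O9 and back to C1. C1 is the carbonyl carbon, with its oxygen outside the ring, and O9 is the ring oxygen of the ester group. C5 is the stereocentre, carrying the methyl group and one hydrogen. C4 carries one hydrogen and is double-bonded to C2, C2 carries the fluorine, and C8 is a methylene group joined to O9.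

Cutting the two bonds splits the ring into a two-atom fragment, C1 with O9, and a four-atom fragment, C5, C4, C2 and C8. In the two-atom fragment, O9-C1 rises to a double bond, and that gives carbon dioxide, `O=C=O`. The four-atom fragment becomes the diene `[CH2:8]=[C:2](F)/[CH:4]=[CH:5]\C`: C5-C4 rises to a double bond, C2-C8 rises to a double bond, and C4-C2 drops to a single bond.

The substituents stay where they were. The fluorine remains on C2, the methyl group remains on C5, and C8 keeps both hydrogens and becomes the methylene end of the diene. No hydrogen moves. The stereocentre at C5 is gone in the product, and the C5-C4 double bond is drawn cis, with the methyl group and C2 on the same side.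

The bookkeeping takes three curly arrows round the ring, one starting in each of C5-C1, the C4-C2 double bond and C8-O9. One lactone goes in, and two separate molecules come out. How high is the saddle point on the way there?

No structure was relaxed in a solvent: each number there rests on single points at the gas-phase geometries and is set against the gas phase; energies are electronic, at B3LYP-D3(BJ)/def2-SVP, the barrier counted from the minimum at the reactant end of the path; 0.5 kcal/mol or less counts as about the same. For this loss of carbon dioxide the calculation gives a barrier of 46.5 kcal/mol in the gas phase. For acetonitrile, the conductor-like model lowers the barrier by 2.6 kcal/mol; SMD lowers it by 2.2 kcal/mol. For toluene, the conductor-like model lowers the barrier by 1.3 kcal/mol; SMD lowers it by 0.9 kcal/mol. Of the two solvents in the conductor-like model, acetonitrile gives the lower barrier, by 1.3 kcal/mol. The charges are IAO charges. The labelled atoms are the ring carbons C1, C2, C4, C5 and C8 and the ring oxygen O9: C5-C1 and C8-O9 break at them, C5-C4, C2-C8 and O9-C1 rise to double bonds, and C4-C2 drops to a single bond. At the transition state the labelled atoms bear about as much charge, signs aside, as at the reactant end of the path. Take 100 steps computed alike whose labelled atoms bear about as much charge, signs aside, at the transition state: acetonitrile in the conductor-like model lowers the barrier in 51 of them, leaves it about the same in 33 and raises it in 16; this step is among the 51 with the lower barrier; in SMD acetonitrile lowers this step's barrier.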